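A: The forecaster could see the two structures and which bonds change, and it could see no number of the calculation. The step it faced is `Nc1ccc(CNC(=O)c2ncccc2[S@:5]([CH2:9][CH:1]=[CH2:6])=[O:8])cc1>>n1cccc([S:5][O:8][CH2:6][CH:1]=[CH2:9])c1C(NCc1ccc(cc1)N)=O`.

B: What kind of step is that?

A: The drawing shows a [2,3]-sigmatropic shift of an allyl sulfoxide.

B: Which bonds change in the drawing?

A: C6-O8 forms and C9-S5 breaks. C1-C9 becomes double, C6-C1 becomes single, and S5-O8 turns into a single bond. S5 sits on the pyridine ring, next to the ring carbon that bears the carboxamide.

B: What did the forecaster make of the barrier?

A: The forecaster reasoned that the C9-S5 bond is weak and should help keep the barrier down. It thought the electron-poor pyridine ring should ease the cleavage a little.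

B: Anything pulling the other way?

A: The forecaster argued that the amide hydrogen could reach O8 and stabilise the reactant. It reasoned that this contact would make O8 a poorer nucleophile and would be partly lost at the saddle point. The forecaster concluded that this effect would outweigh the inductive help and raise the barrier slightly.

B: And the two lengths?

A: The forecaster reasoned that sulfur bonds are long and stretch far at a saddle point, so C9-S5 should be strongly stretched there. The forecaster pictured C6-O8 as loose but clearly engaged.

B: Then the calculation. How are its energies counted?

A: For the energies, barriers start from the reactant-side minimum, in gas-phase electronic energy, if nothing else is said. Both energies and geometries were taken from OrbMol v2, which is a neural network potential.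

B: What is the barrier?

A: The step comes out with a 25.0 kcal/mol barrier. The blind forecast of 24.0 kcal/mol for the barrier turned out 1.0 kcal/mol too low. One initial conformer stands behind the barrier.

B: What do the bonds look like at the saddle point?

A: GFN2-xTB supplied the Wiberg bond orders. The computation finds S5-O8 with a bond order of 1.56 in the transition state, C1-C9 with a bond order of 1.50 and C6-C1 with a bond order of 1.43. Beside them stand C6-O8 with a bond order of 0.37 and C9-S5 with a bond order of 0.36.

B: Now the length of the bond to sulfur.

A: The optimised structures give C9-S5 of length 1.83 Å at the reactant end of the path and a C9-S5 distance of 2.40 Å in the transition structure. The forecast of 2.40 Å for C9-S5 proved right to the printed digit.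

B: And the carbon-oxygen bond that forms?

A: Computed geometries have C6-O8 measuring 1.44 Å at the end of the path and a C6-O8 distance of 1.97 Å at the saddle point. The guess of 2.12 Å for C6-O8 lay 0.15 Å too long. The potential approximates ωB97M-V/def2-TZVPD. A shift fitted to DFT on related steps lowered the energy of the saddle point by three tenths of a kcal/mol.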